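A: Start with the drawing, `C1CC([C@H:1]([O:2][CH:5]=[CH2:3])[CH:7]=[CH2:4])C1`. C1 carries three things: a cyclobutyl ring, the oxygen O2, and the vinyl group made of C7 and C4. O2 in turn bears a second vinyl group, C5 and C3. So both chains that leave C1 end in a terminal methylene carbon.

B: And the product?

A: `C1CC(/[CH:1]=[CH:7]/[CH2:4][CH2:3][CH:5]=[O:2])C1`. C3-C4 forms between the two methylene ends, and O2-C1 breaks. C5-O2 rises to a double bond, which gives the aldehyde. C1-C7 rises to a double bond, with the cyclobutyl ring still on C1. C3-C5 drops to a single bond, and so does C7-C4.

B: Six atoms are involved, then. What shape do they take at the saddle point?

A: The reacting atoms form a ring of six atoms there, and the calculation followed the boat.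

B: What would one say from the structures alone, with no number at hand?

A: A forecaster tried that. The forecaster reasoned that the alkyl group on C1 would stabilise partial positive character there as the bond to oxygen loosens. It expected this to let the breaking bond run ahead of the forming one. For the height, the forecaster thought that the substituent would take something off the barrier, while the boat should add to it. The forecaster argued that a carbonyl group replacing an enol ether should release energy, and it guessed a central transition state. It also expected a single passage over one saddle point, and it pictured no intermediate.

B: Then walk the path. What do the energies mean, and what the bond orders?

A: The convention for the energies: unless something else is named, an energy here is an electronic energy at B3LYP-D3(BJ)/def2-SVP in the gas phase, and a barrier is counted from the minimum at the reactant end of the path. On the electronic side, the charges are IAO charges and the bond orders are of Wiberg's kind, in the IAO basis.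

B: Where do the two methylene carbons and the oxygen stand at the start of the stretch?

A: In the calculation, at 4% of the stretch of the path in which the bonds change the electronic energy at B3LYP-D3(BJ)/def2-SVP in the gas phase is 16.1 kcal/mol above the minimum at the reactant end of the path, with C3-C4 at 2.82 Å (bond order 0.03), O2-C1 at 1.53 Å (0.83).

B: Next I would look at the top. How high is it?

A: The path's own level yields a barrier in electronic energy above the minimum at the reactant end of the path at B3LYP-D3(BJ)/def2-SVP in the gas phase that comes to 29.2 kcal/mol. A single-point energy on the same geometry gives a barrier in electronic energy above the minimum at the reactant end of the path at ωB97M-V/def2-TZVP//B3LYP-D3(BJ)/def2-SVP in the gas phase that comes to 36.0 kcal/mol.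

B: And against the blind number?

A: For the height, the blind forecast of 29.0 kcal/mol for the barrier in electronic energy above the minimum at the reactant end of the path at B3LYP-D3(BJ)/def2-SVP in the gas phase lies 0.2 kcal/mol under the calculated value and counts as a hit.

B: Where along the bond changes does that top sit?

A: The blind forecast that the transition state would be central holds: judged by how far the bond changes have come, the transition state is central.

B: Which of the two sigma bonds moves when?

A: As to the sequence, the forecast that O2-C1 would change before C3-C4 along the path holds: along the path C3-C4 lags behind O2-C1.

B: Does any resting place interrupt the way across?

A: Concerning the profile, the forecast that the path would run in one stage holds: the path runs in one stage.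

B: Then finish at the far end. Look at the same two distances again, now with the aldehyde drawn.

A: At that end of the computed path, at 100% of the stretch of the path in which the bonds change the electronic energy at B3LYP-D3(BJ)/def2-SVP in the gas phase is 1.0 kcal/mol above the minimum at the reactant end of the path, with C3-C4 at 1.66 Å (bond order 0.92), O2-C1 at 2.44 Å (0.02).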